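Begin with what stays the same on both sides of the step: every bond, every ring and every group, and the drawing at the start is the drawing at the end. In each the step is a biaryl-type turn through the plane. All that changes is the angle about a single bond joining a pair of rings, and you will watch that bond in each molecule. The energies and geometries are those of a neural network potential, OrbMol v2. Take the drawings in turn, and look first at the atoms flanking each axis.

Case A is `[cH:2]1[c:8](-[c:1]2[n:7][nH]c[c:4]2[CH:9]2C(=C(NC(C)=C2C(OC)=O)C)C(OC)=O)[c:6](cc(Cl)c1)Cl`. Here a pyrazole ring holds a benzene ring at C1, and at C4, next door, it holds a dihydropyridine ring with a pair of methyl ester groups. What flanks the axis? Around C1-C8 of case A, C6 bears a chlorine, C2 bears a hydrogen, C4 bears a branched alkyl carbon and N7 is bare.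

Case B is `[c:14]1(-[c:13]2[n:12]c(CC)o[c:10]2C(=O)N2CCN(c3cc(Cl)ccc3)CC2)[c:11](ccc[cH:15]1)[F:16]`. An oxazole ring with an ethyl group holds a benzene ring at C13, and a piperazine ring with a chlorophenyl group on its far nitrogen hangs from the amide at the other end of the molecule. What flanks this axis? Around C14-C13 of case B, C10 bears an acyl carbon, N12 is bare, C11 bears a fluorine and C15 bears a hydrogen.

Case C is `C1CN(C)CCN1c1c2[n:23][c:22]([n:20]([C@@H](CO)C)c2nc(C)n1)-[c:17]1[c:21]([Cl:18])ccc[cH:19]1`. A purine core with a methylpiperazine ring on its pyrimidine half holds a benzene ring at C22, and a hydroxyl group ends the side chain on the imidazole half. And here, what flanks the axis? Around C17-C22 of case C, C19 bears a hydrogen, C21 bears a chlorine, N23 is bare and N20 bears a branched alkyl carbon.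

How do the barriers rank? Counting starts at the first minimum, with gas-phase electronic energy. You start by climbing to a saddle point 8.2 kcal/mol above the start for case A. A single starting conformer stands behind each barrier. Now follow the atoms along the path. In the starting form the twist of one ring against the other of case A is about 60°, at the top of the barrier 0°, in the final form about 60°. C9-C4 of case A turns as well on the way. Which atoms meet? Going through the plane brings C4 of case A past C2 and N7 past C6. At the top of the barrier, where C4 of case A meets C2, H9···H2 is down to 1.68 Å. And where does the path finish? The end minus the start of case A comes to 0.1 kcal/mol, and the two count as level.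

Next you cross a barrier of 2.4 kcal/mol for case B. The twist of one ring against the other of case B is about 35° in the starting form, 5° at the top of the barrier and about 45° in the final form. Who meets whom this time? Going through the plane brings C11 of case B past N12 and C15 past C10. Where C11 of case B passes N12, F16···N12 closes to 2.64 Å at the top of the barrier. The end of case B lies at 0.3 kcal/mol against the start, which counts as level. The potential imitates ωB97M-V/def2-TZVPD.

Last you climb a 13.3 kcal/mol barrier for case C. The angle between the two ring planes of case C goes from about 70° in the starting form to 6° at the top of the barrier and to about 85° in the final form. Which pairs face each other here? At the top of the barrier C21 of case C faces N23 and C19 faces N20. Where C21 of case C passes N23, Cl18···N23 closes to 2.82 Å at the top of the barrier. The end of case C lies 1.1 kcal/mol above the start. Each molecule has one computed saddle point here, and more may exist.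

Now set the barriers in a row. Ranked by rising barrier: case B, case A, case C. Before you read that row as a verdict on the flanking atoms, look back at the drawings and their different cores. These are different molecules, so a gap in barrier need not come from the axis alone.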